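The reactant `CC(C)([CH2:2][NH2:8])[C:4](=[O:1])O` carries its two functional groups on one quaternary carbon. That carbon bears two methyl groups, the carboxylic acid carbon C4 and the methylene carbon C2. C4 holds a hydroxyl group and the carbonyl oxygen O1. C2 holds the hydrogen H2 and the amino nitrogen N8, which in turn holds H8. The product `[H]/N=C/C(C)(C)C(O)O` keeps the quaternary carbon and its methyl groups unchanged. With labels the step is `CC(C)([C:4](O)=[O:1])[CH2:2][NH2:8]>>[H]/[N:8]=[CH:2]/C(C)(C)[CH:4](O)[OH:1]`. Two hydrogens change places within one molecule. C2-H2 breaks and C4-H2 forms, so H2 passes between two carbons that share the same neighbour. N8-H8 breaks and O1-H8 forms. C2-N8 rises to a double bond, and C4-O1 drops to a single bond. The reacting atoms form a ring of six atoms at the transition state.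

The forecaster reasoned that the passage of H8 from nitrogen to oxygen should be the easy motion. It expected the passage of H2 between the two carbons to be the hard one. The forecaster argued that H8 would therefore move ahead of H2, and that its arrival on O1 should make C4 a readier acceptor for H2. From this it pictured a path in two stages through one saddle point, in which H8 would travel in the opening stage and H2 in the closing one. The forecaster judged the product side to be less stable than the reactant, so it expected a late transition state. It also expected a very high barrier, since the shift of H2 would be forced onto a carbon that it thought only partly activated.

Two conventions come ahead of the numbers. For the energies, unless something else is named, an energy here is an electronic energy at B3LYP-D3(BJ)/def2-SVP in the gas phase, and a barrier is counted from the minimum at the reactant end of the path. For the electronic descriptors, the bond orders are of Wiberg's kind, in the IAO basis and the charges are IAO charges.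

The walk along the path starts near the reactant end, where the thing to look at is how each hydrogen stands between its old and its new partner: 4% into the stretch of the path in which the bonds change, the electronic energy at B3LYP-D3(BJ)/def2-SVP in the gas phase stands at 25.6 kcal/mol above the minimum at the reactant end of the path; C4-H2 is 1.96 Å long (bond order 0.03), O1-H8 is 1.80 Å long (0.06), C2-H2 is 1.16 Å long (0.88), N8-H8 is 1.02 Å long (0.85).

What to look at next is the place of the summit within the stretch. In the calculation, the transition state comes at 48% of the stretch of the path in which the bonds change. On its position, the blind forecast that the transition state would be late does not hold: judged by how far the bond changes have come, the transition state is central. The top of the path amounts to a 67.7 kcal/mol barrier in electronic energy above the minimum at the reactant end of the path at B3LYP-D3(BJ)/def2-SVP in the gas phase. A single-point energy on the same geometries yields a 71.7 kcal/mol barrier in electronic energy above the minimum at the reactant end of the path at ωB97M-V/def2-TZVP//B3LYP-D3(BJ)/def2-SVP in the gas phase. As for the height, the blind forecast of 62.0 kcal/mol for the barrier in electronic energy above the minimum at the reactant end of the path at B3LYP-D3(BJ)/def2-SVP in the gas phase lies 5.7 kcal/mol under the calculated value.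

Which of the two hydrogens has travelled at the summit? For H2 on its way to carbon, at the transition state, N8-H8 is less advanced than C4-H2. The two bonds of H8 can be set side by side there as well: N8-H8 and O1-H8 are about equally far along at the transition state.

Beyond the summit the attention passes to H8, and a point on the product side of the saddle shows where it stands between N8 and O1: 77% into the stretch of the path in which the bonds change, the electronic energy at B3LYP-D3(BJ)/def2-SVP in the gas phase stands at 56.5 kcal/mol above the minimum at the reactant end of the path; C4-H2 is 1.15 Å long (bond order 0.85), O1-H8 is 1.30 Å long (0.44), C2-H2 is 2.05 Å long (0.03), N8-H8 is 1.29 Å long (0.44).

The midpoints of the individual changes locate each bond within the stretch. For the bonds of H2, C2-H2 is half changed at 36% of the stretch of the path in which the bonds change, and C4-H2 is half changed at 42% of that stretch. For the bonds of H8, N8-H8 is half changed at 74% of that stretch, and along the path N8-H8 and O1-H8 change together. Concerning the sequence, the blind forecast that N8-H8 would change before C4-H2 along the path does not hold: along the path C4-H2 changes before N8-H8. The forecast that the path would run in two stages does not hold: the path has a single stage.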